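The question: what is the barrier of the step `CO[C:13]1=[CH:1][CH2:9][CH2:11][CH:10]=[C:5]1C.N#C/[CH:8]=[CH:7]/C#N>>CO[c:13]1[cH:1][cH:9][cH:11][cH:10][c:5]1C.N#C[CH2:8][CH2:7]C#N`, and how does its number depend on the way it is computed?

The bonds H9-C8 and H11-C7 form, and the bonds H9-C9 and C11-H11 break. C9 and C11 are neighbours in the ring of `CO[C:13]1=[CH:1][CH2:9][CH2:11][CH:10]=[C:5]1C`, and each carries one of the two hydrogens that move. C7 and C8 are the two carbons of the double bond in `N#C/[CH:8]=[CH:7]/C#N`, and each of them bears a cyano group. H9 goes to C8 and H11 goes to C7. C8-C7 drops to a single bond, and `N#CCCC#N` is left with two cyano groups on a saturated chain. C9-C11, C9-C1 and C11-C10 gain double-bond character. The six-membered ring, with its methoxy group on C13 and its methyl group on C5, ends as the ring of `COc1ccccc1C`.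

The step drawn here, read from left to right, is a transfer of two hydrogens from a dihydroarene to an alkene, drawn as one step.

Three things stay open. How high does the saddle point of this step lie? How far does that height move when the structures stay as they are and only the level of theory changes? And where does the step lead?

What follows is electronic energy at ωB97M-V/def2-TZVP on geometries from B3LYP-D3(BJ)/def2-SVP in the gas phase, with each barrier counted from the separated molecules, wherever nothing else is named. On this convention, the step has a 27.7 kcal/mol barrier at ωB97M-V/def2-TZVP//B3LYP-D3(BJ)/def2-SVP in the gas phase, in electronic energy, above the separated molecules.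

Now the structures stay fixed and the method changes. With the saddle point and the minima on both sides kept as optimised at B3LYP-D3(BJ)/def2-SVP, the barrier in electronic energy above the separated molecules in the gas phase comes to 16.1 kcal/mol at B3LYP-D3(BJ)/def2-SVP, 27.2 kcal/mol at B3LYP/6-31G(d), 24.9 kcal/mol at M06-2X/6-31G(d), 12.7 kcal/mol at PBE0-D3(BJ)/def2-SVP and 27.7 kcal/mol at ωB97M-V/def2-TZVP.

Each value can also be set against the level that produced the geometries. In one comparison, with B3LYP-D3(BJ)/def2-SVP as the reference, B3LYP/6-31G(d)//B3LYP-D3(BJ)/def2-SVP gives a barrier, counted from the separated molecules, that is 11.1 kcal/mol higher, in electronic energy in the gas phase. In a second, with B3LYP-D3(BJ)/def2-SVP as the reference, M06-2X/6-31G(d)//B3LYP-D3(BJ)/def2-SVP gives a barrier, counted from the separated molecules, that is 8.8 kcal/mol higher, in electronic energy in the gas phase. In a third, with B3LYP-D3(BJ)/def2-SVP as the reference, PBE0-D3(BJ)/def2-SVP//B3LYP-D3(BJ)/def2-SVP gives a barrier, counted from the separated molecules, that is 3.4 kcal/mol lower, in electronic energy in the gas phase.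

Solvent comes last, with two solvents, each under two continuum models. For the first solvent, the barrier, counted from the separated molecules, moves by 0.3 kcal/mol on the way from the gas phase into a conductor-like polarizable continuum model of acetonitrile, at B3LYP-D3(BJ)/def2-SVP, in electronic energy: the two values count as about the same. Under its other model, the barrier, counted from the separated molecules, moves by 0.0 kcal/mol on the way from the gas phase into the SMD (solvation model based on density) continuum model of acetonitrile, at B3LYP-D3(BJ)/def2-SVP, in electronic energy: the two values count as about the same. For the second solvent, the barrier, counted from the separated molecules, moves by 0.2 kcal/mol on the way from the gas phase into a conductor-like polarizable continuum model of toluene, at B3LYP-D3(BJ)/def2-SVP, in electronic energy: the two values count as about the same. Under its other model, the barrier, counted from the separated molecules, moves by 0.7 kcal/mol on the way from the gas phase into the SMD (solvation model based on density) continuum model of toluene, at B3LYP-D3(BJ)/def2-SVP, in electronic energy: the two values count as about the same.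

That leaves the end of the path. The step has a -38.4 kcal/mol reaction energy at ωB97M-V/def2-TZVP//B3LYP-D3(BJ)/def2-SVP in the gas phase, in electronic energy, between the minima at the two ends of the path. The same path shows a -37.0 kcal/mol reaction energy at B3LYP-D3(BJ)/def2-SVP in the gas phase, in electronic energy, between the minima at the two ends of the path.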